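On the left of `C[S:6][O:5][C@@H:3](c1ccc(Br)cc1)[C:1]#[CH:8]>>C[S@@:6]([CH:8]=[C:1]=[CH:3]c1ccc(Br)cc1)=[O:5]`, a phenyl ring with bromine para to the side chain sits on C3, next to the reacting oxygen O5 and the alkyne carbon C1. The step drawn here, read from left to right, is a [2,3]-sigmatropic rearrangement of a propargylic sulfenate to an allenyl sulfoxide. The reactant is the sulfenate: C3 also carries one hydrogen, O5 is singly bonded to S6, and S6 carries a methyl group. C8 is the terminal alkyne carbon, with one hydrogen, and a triple bond joins it to C1. The product is the sulfoxide: S6 is bonded to the methyl group, to O5 and to C8, and C8, C1 and C3 make up the allene, with the bromophenyl ring and one hydrogen on C3. On the product side C8-S6 is the new bond, between the terminal carbon and sulfur. C3-O5 breaks. C1-C3, single in the reactant, rises to a double bond. O5-S6 rises to a double bond too. C8-C1 is drawn triple in the reactant and double in the product. At the transition state the reacting atoms form a ring of five atoms. The reactant is drawn with its stereocentre at C3, the product with its stereocentre at S6. The two levels differ in how the energy is computed, not in the structures: the geometries are those of B3LYP-D3(BJ)/def2-SVP; the energies are electronic, in the gas phase; each reaction energy is taken between the reactant and the product, each at its lowest located minimum. At B3LYP-D3(BJ)/def2-SVP this step's reaction energy is 0.9 kcal/mol; at ωB97M-V/def2-TZVP it is -6.2 kcal/mol; the shift is -7.1 kcal/mol; the two levels give the reaction energy opposite signs. For this class (138 counted steps), the same change of level shifts the reaction energy by -7.8 kcal/mol in the median, by -9.1 kcal/mol to -6.7 kcal/mol in eight of ten; among those counted, this step lies inside that span. On a further step of the class, the reaction energy at ωB97M-V/def2-TZVP is estimated as the one at B3LYP-D3(BJ)/def2-SVP less 7.8 kcal/mol, with a margin of 1.3 kcal/mol, as far as that span reaches from the median; it is the shift's spread that the margin measures: how near either level comes to the true value is another matter. Worked on this step, 0.9 kcal/mol less 7.8 kcal/mol makes -6.9 kcal/mol, where ωB97M-V/def2-TZVP gives -6.2 kcal/mol; the two values lie 0.7 kcal/mol apart, inside the margin; if the 7.8 kcal/mol is left out, the gap comes to 7.1 kcal/mol.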